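We open with the frontier orbital energies of the two molecules on our board, `O=[N+]([O-])[c:5]1nc[cH:2][n:8][n:1]1.COC(C[C:3]#[CH:9])OC>>COC(C[c:3]1[cH:2]cn[c:5]([N+](=O)[O-])[cH:9]1)OC.[N:8]#[N:1]`. To keep them apart we name them: partner A is `O=[N+]([O-])[c:5]1nc[cH:2][n:8][n:1]1`, which bears N1, C2, C5 and N8, and partner B is `[CH:9]#[C:3]CC(OC)OC`, which bears C3 and C9. Partner A has the HOMO of partner A at -7.6 eV at B3LYP-D3(BJ)/def2-SVP and the LUMO of partner A at -3.2 eV at B3LYP-D3(BJ)/def2-SVP. Partner B has the HOMO of partner B at -7.1 eV at B3LYP-D3(BJ)/def2-SVP and the LUMO of partner B at 1.1 eV at B3LYP-D3(BJ)/def2-SVP. Which pairing of a filled with an empty orbital do we look at? Pairing them crosswise, the gap from the HOMO of partner B to the LUMO of partner A at B3LYP-D3(BJ)/def2-SVP, 3.9 eV, is smaller than the gap from the HOMO of partner A to the LUMO of partner B at B3LYP-D3(BJ)/def2-SVP, 8.7 eV.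

The step drawn here, read from left to right, is a Diels-Alder reaction of a triazine or pyridazine with an alkyne in which dinitrogen leaves in the same kinetic step. From the saddle point the path followed at this level leads down to the aromatic ring and dinitrogen and passes the bicyclic adduct's geometry without stopping at a minimum.

Now let us read the drawn atoms. The six-membered ring of partner A holds three nitrogens. N1 and N8 are bonded to each other. C5 carries the nitro group and is bonded to N1, while C2 carries a hydrogen and is bonded to N8. In partner B, C3 carries the chain ending in two methoxy groups, and C9 carries a hydrogen. C5-C9 and C2-C3 form; C5-N1 and N8-C2 break, and N1 and N8 leave as dinitrogen. Do the two new bonds form over the same stretch of the path? How far have the two ring bonds gone by the saddle point, and where does that saddle point lie between the two ends?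

The optimised saddle point, with a single imaginary frequency of 494i cm-1, has 2.13 Å for C5-C9 and 2.24 Å for C2-C3 and 1.38 Å for C5-N1 and 1.37 Å for N8-C2 at the transition state. The two ring bonds start from C5-N1 measuring 1.32 Å at the reactant end of the path and N8-C2 measuring 1.33 Å. What moves in the imaginary mode? C5-C9 makes up 52% of the stretching of the four forming and breaking bonds in the imaginary mode, and C2-C3 makes up 45% of the stretching of the four forming and breaking bonds in the imaginary mode.

To put a figure on progress we turn to bond orders. The charges are IAO charges and the bond orders are of Wiberg's kind, in the IAO basis, at B3LYP-D3(BJ)/def2-SVP. For the new bonds, C5-C9 has made 25% of its change in bond order at the transition state, and C2-C3 has made 22% of its change in bond order. Along the path C5-C9 and C2-C3 change together. In the ring, C5-N1 has made 17% of its change in bond order at the transition state, and N8-C2 has made 15% of its change in bond order. Along the path C5-N1 lags behind C5-C9, and along the path C5-C9 changes before N8-C2. The four forming and breaking bonds have made 20% of their change in bond order on average at the transition state, and the transition state is early. The path runs in two stages through a single transition state, with no minimum between them.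

Has charge passed between the partners by this point? Partner B has given up 0.12 e of charge at the transition state, and partner A has taken up 0.12 e of charge at the transition state.

Now we come to the height of the climb. The setting, unless another is named: electronic energy, ωB97M-V/def2-TZVP//B3LYP-D3(BJ)/def2-SVP, the gas phase, with a barrier measured from the complex of the two partners. For this step the calculation gives a 25.7 kcal/mol barrier at ωB97M-V/def2-TZVP//B3LYP-D3(BJ)/def2-SVP in the gas phase, in electronic energy, above the complex of the two partners. What does it cost to bend each partner into shape, and what comes back from their contact? The 22.8 kcal/mol of electronic energy to distort partner A, the 12.1 kcal/mol of electronic energy to distort partner B and the electronic interaction energy of -22.2 kcal/mol between them add up to the barrier of 12.7 kcal/mol in electronic energy above the separated molecules at B3LYP-D3(BJ)/def2-SVP in the gas phase.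

Where does the step end? The path closes with a reaction energy of -103.9 kcal/mol at ωB97M-V/def2-TZVP//B3LYP-D3(BJ)/def2-SVP in the gas phase, in electronic energy, between the minima at the two ends of the path.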